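We begin with what the forecaster could see and what it could not. In view were the drawn structures, the bonds that change, the level, the medium and the question asked. Hidden from it was every number of the calculation, and we put ourselves in the same seat for a moment. Here is the step on the board: `CC[B:4](CC)[C@@H:9]1[CH:7]=[CH:3][CH:2]=[C:6]1OC>>CC[B:4](CC)[C@H:7]1[CH:9]=[C:6](OC)[CH:2]=[CH:3]1`.

Let us read it from left to right. The ring is five-membered and all carbon. On the left, C9 is the saturated ring carbon and carries the diethylboryl group through B4. C9 has two ring neighbours, C7 and C6, and the methoxy group stands on C6. The ring double bonds are drawn between C7 and C3 and between C2 and C6. On the right, boron sits on C7, now the saturated carbon, and the double bonds are drawn between C9 and C6 and between C2 and C3. B4-C7 forms and B4-C9 breaks. The ethyl groups and the methoxy group keep their bonds as drawn. The step drawn here, read from left to right, is a [1,5]-sigmatropic shift of a boryl group around a cyclopentadiene ring.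

What can be made of this from the drawing alone? The forecaster reasoned that the empty p orbital on boron would be the key feature. The forecaster pictured that orbital bridging C9 and C7 in a three-center arrangement. The forecaster judged that such a bridge would make the migration intrinsically easy. It expected the oxygen lone pair on C6 to donate into the ring and to ease the barrier slightly. The forecaster assumed that the step would be nearly thermoneutral. The bridge should place boron roughly equidistant from the two carbons, and the forecaster concluded that the transition state would be central. The breaking bond should stay slightly shorter than the forming one, since boron would still lean toward its original carbon. Both partial bonds should be stretched beyond ordinary single bonds.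

With that on the board, we turn to the calculation. Energies are given in electronic energy at ωB97M-V/def2-TZVP//B3LYP-D3(BJ)/def2-SVP in the gas phase and a barrier is counted from the reactant at its lowest located minimum, unless something else is named. We write down a reaction energy of 0.6 kcal/mol between the reactant and the product, each at its lowest located minimum, in electronic energy at ωB97M-V/def2-TZVP//B3LYP-D3(BJ)/def2-SVP in the gas phase beside the arrow. For the climb itself we have a barrier that comes to 2.6 kcal/mol above the reactant at its lowest located minimum, in electronic energy at ωB97M-V/def2-TZVP//B3LYP-D3(BJ)/def2-SVP in the gas phase. The blind forecast of 13.0 kcal/mol for the barrier in electronic energy above the reactant at its lowest located minimum at ωB97M-V/def2-TZVP//B3LYP-D3(BJ)/def2-SVP in the gas phase proved 10.4 kcal/mol too high.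

Now the geometry, taking the forming bond to begin with. Boron comes to rest on C7 with B4-C7 measuring 1.61 Å at the product end of the path. The geometry that interests us has B4-C7 measuring 1.84 Å at the transition state. The forecast of 2.00 Å for B4-C7 proved 0.16 Å too long.

We go to the other bond. Boron starts out on C9, with B4-C9 measuring 1.61 Å at the reactant end of the path. Next comes B4-C9 measuring 1.68 Å at the transition state. The forecast of 1.95 Å for B4-C9 proved 0.27 Å too long. B4-C7 at the transition state, 1.84 Å, is longer than B4-C9, 1.68 Å.

Bond orders are Wiberg bond orders in the IAO basis and charges are IAO charges, at B3LYP-D3(BJ)/def2-SVP. Boron's two contacts carry a bond order of 0.48 for B4-C7 at the transition state and a bond order of 0.68 for B4-C9. In the ring, the bonds drawn double on the right have a bond order of 1.15 for C9-C6 and a bond order of 1.42 for C3-C2. Those drawn double on the left have a bond order of 1.35 for C7-C3 and a bond order of 1.39 for C2-C6.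

The charges deserve a look as well, each atom with its two values side by side. For boron we note a charge of 0.30 e on B4 at the reactant end of the path and a charge of 0.23 e on B4 at the transition state. The old partner has a charge of -0.26 e on C9 at the reactant end of the path and a charge of -0.25 e on C9 at the transition state. The new partner has a charge of -0.18 e on C7 at the reactant end of the path and a charge of -0.20 e on C7 at the transition state.

How far have the two bonds at boron come? B4-C7 has made 43% of its change in bond order, and B4-C9 has made 28% of its change in bond order. The two forming and breaking bonds have made 36% of their change in bond order on average. At the transition state, B4-C9 is less advanced than B4-C7. The remaining question on the board is where the saddle point stands along the path. The blind forecast that the transition state would be central does not hold: the transition state is early.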